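Reading `C[C@@H:1]1[CH:2]=[C:9](Cl)[CH2:3][C:5](=O)[O:4]1>>C/[CH:1]=[CH:2]/[C:9](Cl)=[CH2:3].O=[C:5]=[O:4]`, two bonds have to break, C3-C5 and C1-O4, and no new link between atoms forms. The ring as drawn has six atoms, and it opens at both of these places. C3-C9 rises to a double bond, C2-C1 rises to a double bond and O4-C5 rises to a double bond, and C9-C2 drops to a single bond. C5 leaves with O4 and the carbonyl oxygen as carbon dioxide, the chlorine stays on C9, and the methyl group stays on C1.

The step drawn here, read from left to right, is a retro-hetero-Diels-Alder loss of carbon dioxide from a 3,6-dihydro-2-pyranone to a diene.

The saddle point and the minima on both sides were optimised at B3LYP-D3(BJ)/def2-SVP, and every other level below is a single point on those geometries. How high is the barrier of this step, and what is the energy balance between its two sides? What does each further level give for this one saddle point?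

What follows is electronic energy at B3LYP-D3(BJ)/def2-SVP in the gas phase wherever nothing else is named, with each barrier counted from the reactant at its lowest located minimum. The step meets a barrier of 34.6 kcal/mol in electronic energy above the reactant at its lowest located minimum at B3LYP-D3(BJ)/def2-SVP in the gas phase. The change as a whole comes with a reaction energy in electronic energy between the separate, relaxed molecules of the two sides at B3LYP-D3(BJ)/def2-SVP in the gas phase that comes to 1.8 kcal/mol.

The first change of level lies in the basis set alone. Single points on the stationary structures give a barrier of 34.5 kcal/mol in electronic energy above the reactant at its lowest located minimum at B3LYP-D3(BJ)/6-31G(d)//B3LYP-D3(BJ)/def2-SVP in the gas phase. For the two sides the calculation finds a reaction energy in electronic energy between the separate, relaxed molecules of the two sides at B3LYP-D3(BJ)/6-31G(d)//B3LYP-D3(BJ)/def2-SVP in the gas phase that comes to 3.4 kcal/mol. Going from B3LYP-D3(BJ)/def2-SVP to B3LYP-D3(BJ)/6-31G(d)//B3LYP-D3(BJ)/def2-SVP, in electronic energy in the gas phase, moves the barrier, counted from the reactant at its lowest located minimum, by 0.1 kcal/mol, which counts as about the same.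

The next level keeps that same basis set. This step now has a barrier of 35.1 kcal/mol in electronic energy above the reactant at its lowest located minimum at B3LYP/6-31G(d)//B3LYP-D3(BJ)/def2-SVP in the gas phase. Its two sides are related by a reaction energy in electronic energy between the separate, relaxed molecules of the two sides at B3LYP/6-31G(d)//B3LYP-D3(BJ)/def2-SVP in the gas phase that comes to -1.2 kcal/mol. Going from B3LYP-D3(BJ)/def2-SVP to B3LYP/6-31G(d)//B3LYP-D3(BJ)/def2-SVP, in electronic energy in the gas phase, moves the barrier, counted from the reactant at its lowest located minimum, by 0.5 kcal/mol, which counts as about the same.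

After that comes a level with a new functional and a new basis set. The saddle point here lies at a barrier of 41.8 kcal/mol in electronic energy above the reactant at its lowest located minimum at M06-2X/def2-TZVP//B3LYP-D3(BJ)/def2-SVP in the gas phase. The overall change carries a reaction energy in electronic energy between the separate, relaxed molecules of the two sides at M06-2X/def2-TZVP//B3LYP-D3(BJ)/def2-SVP in the gas phase that comes to 1.5 kcal/mol. Going from B3LYP-D3(BJ)/def2-SVP to M06-2X/def2-TZVP//B3LYP-D3(BJ)/def2-SVP, in electronic energy in the gas phase, raises the barrier, counted from the reactant at its lowest located minimum, by 7.2 kcal/mol.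

Two levels remain, which share one functional and differ in basis set. The former yields a barrier of 38.2 kcal/mol in electronic energy above the reactant at its lowest located minimum at ωB97X-D/6-311+G(d,p)//B3LYP-D3(BJ)/def2-SVP in the gas phase. For the two sides it yields a reaction energy in electronic energy between the separate, relaxed molecules of the two sides at ωB97X-D/6-311+G(d,p)//B3LYP-D3(BJ)/def2-SVP in the gas phase that comes to 0.7 kcal/mol. Going from B3LYP-D3(BJ)/def2-SVP to ωB97X-D/6-311+G(d,p)//B3LYP-D3(BJ)/def2-SVP, in electronic energy in the gas phase, raises the barrier, counted from the reactant at its lowest located minimum, by 3.5 kcal/mol. The latter yields a barrier of 39.3 kcal/mol in electronic energy above the reactant at its lowest located minimum at ωB97X-D/def2-TZVP//B3LYP-D3(BJ)/def2-SVP in the gas phase. Its figure for the two sides is a reaction energy in electronic energy between the separate, relaxed molecules of the two sides at ωB97X-D/def2-TZVP//B3LYP-D3(BJ)/def2-SVP in the gas phase that comes to 0.0 kcal/mol. Going from B3LYP-D3(BJ)/def2-SVP to ωB97X-D/def2-TZVP//B3LYP-D3(BJ)/def2-SVP, in electronic energy in the gas phase, raises the barrier, counted from the reactant at its lowest located minimum, by 4.7 kcal/mol.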